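Look at the drawing, `CN(C)[Si:3]N(C)C.CC[SiH3:4]>>CC[SiH2:4][SiH:3](N(C)C)N(C)C`, and start with the groups on the reacting atoms. Si3 carries two dimethylamino groups and nothing else. Si4 carries an ethyl group and three hydrogens, and one of those hydrogens is H4. What has to change? The bond Si3-Si4 forms, Si3-H4 forms as well, and Si4-H4 breaks.

As drawn, from left to right, this step is an insertion of a silylene into the Si-H bond of a hydrosilane. The silylene in this step bears two groups bonded through nitrogen on its silicon.

Now, how high is the barrier of this step? And when you hear "the barrier", which number do you take: what happens to it when the kind of energy changes, and what happens when the level of theory changes?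

For the energies you need a common footing: unless something else is named, an energy here is an electronic energy at ωB97M-V/def2-TZVP on geometries from B3LYP-D3(BJ)/def2-SVP in the gas phase and a barrier is counted from the separated molecules. On that footing, the saddle point carries a 22.8 kcal/mol barrier at ωB97M-V/def2-TZVP//B3LYP-D3(BJ)/def2-SVP in the gas phase, in electronic energy, above the separated molecules.

What comes next on the ladder of energies? The vibrations at rest enter, and you have a 22.2 kcal/mol barrier at ωB97M-V/def2-TZVP//B3LYP-D3(BJ)/def2-SVP in the gas phase, in electronic energy with zero-point energy, above the separated molecules. The enthalpy of activation is the difference in enthalpy between the saddle point and the separated reactants. The calculation has a 22.1 kcal/mol barrier at ωB97M-V/def2-TZVP//B3LYP-D3(BJ)/def2-SVP in the gas phase, in enthalpy, above the separated molecules. One rung on, you meet a 32.9 kcal/mol barrier at ωB97M-V/def2-TZVP//B3LYP-D3(BJ)/def2-SVP in the gas phase, in free energy (harmonic, 1 atm), above the separated molecules. The barrier, counted from the separated molecules, rises by 10.1 kcal/mol when free energy (harmonic, 1 atm) takes the place of electronic energy at B3LYP-D3(BJ)/def2-SVP in the gas phase. Treat the low modes differently, and the figure becomes a 34.2 kcal/mol barrier at ωB97M-V/def2-TZVP//B3LYP-D3(BJ)/def2-SVP in the gas phase, in free energy (low modes after Grimme, 1 atm), above the separated molecules. Now change the standard state and go back to the harmonic modes: you arrive at a 31.0 kcal/mol barrier at ωB97M-V/def2-TZVP//B3LYP-D3(BJ)/def2-SVP in the gas phase, in free energy (harmonic, 1 M), above the separated molecules. Bring the low-mode treatment back in, and you are at a 32.3 kcal/mol barrier at ωB97M-V/def2-TZVP//B3LYP-D3(BJ)/def2-SVP in the gas phase, in free energy (low modes after Grimme, 1 M), above the separated molecules.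

What about the level of theory? Keep the geometries, return to electronic energy, and line the levels up. The barrier in electronic energy above the separated molecules in the gas phase, always with the saddle point and the minima on both sides as optimised at B3LYP-D3(BJ)/def2-SVP, comes to 23.4 kcal/mol at B3LYP-D3(BJ)/def2-SVP, 22.7 kcal/mol at B3LYP-D3(BJ)/def2-TZVP, 24.9 kcal/mol at M06-2X/6-31G(d), 17.7 kcal/mol at PBE0-D3(BJ)/def2-SVP and 22.8 kcal/mol at ωB97M-V/def2-TZVP. Take each one in turn against the level that gave the geometries. Set against B3LYP-D3(BJ)/def2-SVP, B3LYP-D3(BJ)/def2-TZVP//B3LYP-D3(BJ)/def2-SVP moves the barrier, counted from the separated molecules, by 0.7 kcal/mol: the two values count as about the same; both barriers are in electronic energy in the gas phase. Next, set against B3LYP-D3(BJ)/def2-SVP, M06-2X/6-31G(d)//B3LYP-D3(BJ)/def2-SVP raises the barrier, counted from the separated molecules, by 1.5 kcal/mol; both barriers are in electronic energy in the gas phase. Finally, set against B3LYP-D3(BJ)/def2-SVP, PBE0-D3(BJ)/def2-SVP//B3LYP-D3(BJ)/def2-SVP lowers the barrier, counted from the separated molecules, by 5.7 kcal/mol; both barriers are in electronic energy in the gas phase.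

Where does the step lead, once you are over the saddle point? It leads to `CC[SiH2][SiH](N(C)C)N(C)C`. The step has a reaction energy of -23.7 kcal/mol at B3LYP-D3(BJ)/def2-SVP in the gas phase, in electronic energy, between the minima at the two ends of the path. It also has a reaction energy of -23.6 kcal/mol at ωB97M-V/def2-TZVP//B3LYP-D3(BJ)/def2-SVP in the gas phase, in electronic energy, between the minima at the two ends of the path.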